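The forecaster thought first of the neutral sulfur and of the chlorine on a primary carbon. The reaction as drawn is `COCC[S:8]C.C=CC[CH2:6][Cl:2]>>C=CC[CH2:6][S@@+:8](C)CCOC.[Cl-:2]`. As drawn, from left to right, this step is a bimolecular alkylation of a sulfide by an alkyl halide to a sulfonium salt. Partner A is `COCC[S:8]C`, which bears S8, and partner B is `C=CC[CH2:6][Cl:2]`, which bears Cl2 and C6. S8 carries a methyl group and a two-carbon chain that ends in a methoxy group. C6 stands at the end of a four-carbon chain with a terminal double bond. S8-C6 forms and C6-Cl2 breaks, leaving a sulfonium sulfur with three carbon groups and a free chloride.

How high should the barrier stand? The forecaster reasoned that the ether oxygen would be too remote to take part directly. It thought that this oxygen would pull a little electron density from S8 through the chain, and that partner A would be a slightly weaker nucleophile than a plain dialkyl sulfide. It assumed that the double bond of partner B would give C6 no help, and that partner B would behave as a plain primary chloride. The barrier was expected to be that of a neutral sulfur attacking such a chloride.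

Where should the saddle point lie? The forecaster reasoned that the transition state would be late because charge would be created from two neutral partners. S8-C6 should still be longer than a normal bond at that point, and C6-Cl2 should be clearly stretched.

Now the calculation, and first the shape of the path. Along the path the bonds change in one stage, and the saddle point has a single imaginary frequency of 375i cm-1. Within that mode, of the stretching of the two forming and breaking bonds in the imaginary mode, S8-C6 makes up 48%, and of the stretching of the two forming and breaking bonds in the imaginary mode, C6-Cl2 makes up 52%.

What are the lengths of the two bonds? On the side of the leaving chlorine, the optimised structures have a C6-Cl2 distance of 1.84 Å at the reactant end of the path and a C6-Cl2 distance of 2.43 Å at the transition state. The forecast of 2.42 Å for C6-Cl2 is 0.01 Å shorter than the calculated value and counts as a hit. On the side of the sulfur, the path has an S8-C6 distance of 1.83 Å at the product end of the path, beside an S8-C6 distance of 2.54 Å at the transition state. The forecast of 2.48 Å for S8-C6 is 0.06 Å shorter than the calculated value and counts as a hit.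

Next comes the look of the saddle point. Charges are IAO charges and bond orders are Wiberg bond orders in the IAO basis, at B3LYP-D3(BJ)/ma-def2-SVP (with p functions on hydrogen). The computed structure has a bond order of 0.36 for S8-C6 at the transition state and a bond order of 0.41 for C6-Cl2. S8-C6 has made 38% of its change in bond order, and C6-Cl2 has made 57% of its change in bond order. The two forming and breaking bonds have made 48% of their change in bond order on average. The blind forecast that the transition state would be late does not hold: the saddle point is central.

What happens on the three reacting atoms? The chlorine pairs Cl2 with a charge of -0.19 e at the reactant end of the path with Cl2 with a charge of -0.68 e at the transition state. The sulfur pairs S8 with a charge of 0.03 e at the reactant end of the path with S8 with a charge of 0.24 e at the transition state. The carbon between them pairs C6 with a charge of -0.19 e at the reactant end of the path with C6 with a charge of -0.09 e at the transition state.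

Which orbitals face each other? For the two partners, the gap from the HOMO of partner A to the LUMO of partner B at B3LYP-D3(BJ)/ma-def2-SVP (with p functions on hydrogen), 6.0 eV, is smaller than the gap from the HOMO of partner B to the LUMO of partner A at B3LYP-D3(BJ)/ma-def2-SVP (with p functions on hydrogen), 7.7 eV.

What does the climb cost each partner? Energies are given in free energy (low modes after Grimme, 1 atm) at ωB97M-V/def2-TZVP//B3LYP-D3(BJ)/ma-def2-SVP (with p functions on hydrogen) in a conductor-like polarizable continuum model of acetonitrile, unless something else is named, and a barrier is counted from the complex of the two partners; the geometries were optimised in that medium too. The electronic distortion energy of partner A at B3LYP-D3(BJ)/ma-def2-SVP (with p functions on hydrogen) in a conductor-like polarizable continuum model of acetonitrile, 0.3 kcal/mol, is smaller than that of partner B, 25.9 kcal/mol. The saddle point carries an electronic interaction energy of -13.6 kcal/mol between the two distorted partners at the transition state at B3LYP-D3(BJ)/ma-def2-SVP (with p functions on hydrogen) in a conductor-like polarizable continuum model of acetonitrile. For the surrounding medium, going from the gas phase to a conductor-like polarizable continuum model of acetonitrile at B3LYP-D3(BJ)/ma-def2-SVP (with p functions on hydrogen), both on the geometries optimised in a conductor-like polarizable continuum model of acetonitrile, in electronic energy, lowers the barrier, counted from the separated molecules, by 7.2 kcal/mol.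

How high is the climb in the end? The step as a whole carries a reaction energy in free energy (low modes after Grimme, 1 atm) between the minima at the two ends of the path at ωB97M-V/def2-TZVP//B3LYP-D3(BJ)/ma-def2-SVP (with p functions on hydrogen) in a conductor-like polarizable continuum model of acetonitrile that comes to -0.9 kcal/mol. On the geometries optimised at B3LYP-D3(BJ)/ma-def2-SVP (with p functions on hydrogen), the saddle point's and those of the minima on both sides, the barrier in free energy (low modes after Grimme, 1 atm) above the complex of the two partners in a conductor-like polarizable continuum model of acetonitrile comes to 16.9 kcal/mol at B3LYP-D3(BJ)/ma-def2-SVP (with p functions on hydrogen), 25.5 kcal/mol at M06-2X/def2-TZVP, 22.3 kcal/mol at PBE0-D3(BJ)/def2-TZVP, 25.3 kcal/mol at ωB97X-D/def2-TZVP and 24.9 kcal/mol at ωB97M-V/def2-TZVP. The blind forecast of 25.0 kcal/mol for the barrier in free energy (low modes after Grimme, 1 atm) above the complex of the two partners at ωB97M-V/def2-TZVP//B3LYP-D3(BJ)/ma-def2-SVP (with p functions on hydrogen) in a conductor-like polarizable continuum model of acetonitrile lies 0.1 kcal/mol over the calculated value and counts as a hit.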